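`CC[C:6]#[C:8]CC.Cl[B:1](Cl)[Cl:7]`

Trust only what is drawn, to begin with. C6 and C8 are the two carbons of a triple bond, and each of them carries an ethyl group. B1 carries three chlorine atoms, and Cl7 is the one of them that gets a label. The two ends of the triple bond bear the same group, which leaves only the labels to tell them apart. The reaction as drawn is `CC[C:6]#[C:8]CC.Cl[B:1](Cl)[Cl:7]>>CC/[C:6](=[C:8](\CC)[Cl:7])[B:1](Cl)Cl`. As drawn, from left to right, this step is a haloboration of an alkyne, boron and the halogen adding to one side over four centres. On the right, C6 holds B1 with its two other chlorines, C8 holds Cl7, and each carbon keeps its ethyl group. C6-C8 is drawn triple on the left and double on the right. Two bonds form, C6-B1 and C8-Cl7, and one breaks, B1-Cl7. The drawing leaves open how these three share the path, and a sceptic asks for numbers at each place on it.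

Two conventions come in here. Barriers are counted from the complex of the two partners; unless something else is named they are given in electronic energy, in the gas phase, at B3LYP-D3(BJ)/def2-SVP. Bond orders are Wiberg bond orders in the IAO basis.

What separates B1 from C6, and Cl7 from C8, at the opening point of the stretch? 1% into the stretch of the path in which the bonds change, the electronic energy at B3LYP-D3(BJ)/def2-SVP in the gas phase stands at 4.4 kcal/mol above the complex of the two partners; C6-B1 is 2.53 Å long (bond order 0.12), C8-Cl7 is 3.09 Å long (0.00), B1-Cl7 is 1.77 Å long (1.14).

Do C6-B1 and the two bonds at Cl7 change in step, or one after the other? Along the path C6-B1 changes before C8-Cl7, and along the path B1-Cl7 lags behind C6-B1. And the two bonds at Cl7, C8-Cl7 and B1-Cl7, measured against each other? Along the path C8-Cl7 and B1-Cl7 change together. At what point does each of C6-B1, C8-Cl7 and B1-Cl7 pass the middle of its change? C6-B1 is half changed at 29% of the stretch of the path in which the bonds change; C8-Cl7 is half changed at 68% of that stretch; B1-Cl7 is half changed at 69% of that stretch. The path has a single stage.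

With Cl7 passing from B1 to C8, where does the transition state lie? The transition state comes at 60% of the stretch of the path in which the bonds change. How far have the bonds around B1 and Cl7 come by then? The three forming and breaking bonds have made 48% of their change in bond order at the transition state, on average: by that measure (under 40% early, over 60% late) it is central; where it lies on the way, in per cent of the stretch, is another measure. And at that saddle point, does C6-B1 stand ahead of the other two? C6-B1 is further along than C8-Cl7 at the transition state, and C6-B1 is further along than B1-Cl7 at the transition state. How high is the pass that C6, C8 and B1 must cross? The calculation gives a barrier of 12.9 kcal/mol in electronic energy above the complex of the two partners at B3LYP-D3(BJ)/def2-SVP in the gas phase. Beside it stands a barrier of 14.4 kcal/mol in electronic energy above the complex of the two partners at ωB97M-V/def2-TZVP//B3LYP-D3(BJ)/def2-SVP in the gas phase.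

Past that summit, how long is C8-Cl7, and what is left of B1-Cl7? 75% into the stretch of the path in which the bonds change, the electronic energy at B3LYP-D3(BJ)/def2-SVP in the gas phase stands at 9.4 kcal/mol above the complex of the two partners; C6-B1 is 1.58 Å long (bond order 0.86), C8-Cl7 is 2.10 Å long (0.65), B1-Cl7 is 2.11 Å long (0.55). The point at 75% of that stretch is not the path's end: its energy stands 14.8 kcal/mol above the minimum at the product end of the path. The step comes out with a -5.4 kcal/mol reaction energy in electronic energy between the minima at the two ends of the path at B3LYP-D3(BJ)/def2-SVP in the gas phase.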